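`CC[S+:6]([CH2:1][CH3:4])[CH-:2]c1ccc(Cl)cc1`

Notes on one step, read from the drawing. S6 carries the formal plus charge and three carbons: an ethyl group that takes no part in the drawn changes, a second ethyl group joined through its methylene carbon C1, and C2. C2 sits directly on S6 and bears the formal minus charge, one hydrogen and a para-chlorophenyl ring. Next to C1 stands the methyl carbon C4, and H4 is one of its three hydrogens. The whole step as drawn: `CC[S+:6]([CH2:1][CH3:4])[CH-:2]c1ccc(Cl)cc1>>[CH2:4]=[CH2:1].CC[S:6][CH2:2]c1ccc(Cl)cc1`.

Reading one side against the other, H4-C2 forms, H4-C4 breaks and C1-S6 breaks. C4-C1 rises to a double bond, and those two carbons leave as the alkene, while S6 stays on C2 in the sulfide. As drawn, from left to right, this step is an alpha',beta elimination of a free sulfonium ylide over five centres, the ylide carbon taking the beta hydrogen, giving an alkene and a sulfide.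

The saddle point and the minima on both sides were optimised at B3LYP-D3(BJ)/def2-SVP, and the other two levels in these notes are single points on those geometries. How high is the barrier at the geometry's own level? What do PBE0-D3(BJ)/def2-SVP and ωB97M-V/def2-TZVP give for this same saddle point? How far does each of them stand from the geometry's own level?

The convention comes first: unless something else is named, barriers are counted from the reactant at its lowest located minimum and given in electronic energy, in the gas phase, at B3LYP-D3(BJ)/def2-SVP. For this ylide, the calculation gives a barrier that comes to 13.6 kcal/mol in electronic energy above the reactant at its lowest located minimum at B3LYP-D3(BJ)/def2-SVP in the gas phase. Keeping the structures as they are, the next single point yields a barrier that comes to 16.0 kcal/mol in electronic energy above the reactant at its lowest located minimum at PBE0-D3(BJ)/def2-SVP//B3LYP-D3(BJ)/def2-SVP in the gas phase. Last comes a barrier that comes to 23.3 kcal/mol in electronic energy above the reactant at its lowest located minimum at ωB97M-V/def2-TZVP//B3LYP-D3(BJ)/def2-SVP in the gas phase.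

Now the two ends of the step. For the alkene and the sulfide against the ylide, the calculation gives a -19.8 kcal/mol reaction energy in electronic energy between the separate, relaxed molecules of the two sides at B3LYP-D3(BJ)/def2-SVP in the gas phase. The next single point yields a -14.6 kcal/mol reaction energy in electronic energy between the separate, relaxed molecules of the two sides at PBE0-D3(BJ)/def2-SVP//B3LYP-D3(BJ)/def2-SVP in the gas phase. The last one comes out with a -19.8 kcal/mol reaction energy in electronic energy between the separate, relaxed molecules of the two sides at ωB97M-V/def2-TZVP//B3LYP-D3(BJ)/def2-SVP in the gas phase.

That leaves the distance of each barrier from the geometry's own level, taken in the same order. For the second level, in electronic energy in the gas phase, the change from B3LYP-D3(BJ)/def2-SVP to PBE0-D3(BJ)/def2-SVP//B3LYP-D3(BJ)/def2-SVP raises the barrier, counted from the reactant at its lowest located minimum, by 2.4 kcal/mol. Then, for the third, in electronic energy in the gas phase, the change from B3LYP-D3(BJ)/def2-SVP to ωB97M-V/def2-TZVP//B3LYP-D3(BJ)/def2-SVP raises the barrier, counted from the reactant at its lowest located minimum, by 9.7 kcal/mol.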